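The drawn reaction is `c1(C)c(nnn1CC)CN(C)C[C:5]#[CH:2].C1CCCCC1[N:1]=[N+:4]=[N-:7]>>C1CCC(CC1)[n:1]1[n:4][n:7][cH:2][c:5]1CN(Cc1nnn(c1C)CC)C`. On the left, the substrate ends in a terminal alkyne, with C5 triple-bonded to C2. C2 carries a hydrogen and C5 carries a methylene group, which joins it to a tertiary amine. That amine nitrogen also bears a methyl group and a second methylene group, and the second methylene group stands on a five-membered ring with three adjacent nitrogens. This ring also carries an ethyl group on one nitrogen and a methyl group on a neighbouring carbon. The cyclohexyl azide is a chain of three nitrogens: N1 stands on the cyclohexane ring, N4 is the central atom with a formal positive charge, and N7 is the terminal atom with a formal negative charge. On the right, C2-N7 and C5-N1 have formed. The product holds two five-membered rings, each with three nitrogens, and the cyclohexyl group stands on N1. The drawing shows a cycloaddition of an azide to a terminal alkyne that gives the 1,5-triazole.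

The forecaster had the structures, the changing bonds, the method and what was asked, but no number. The forecaster reasoned that neither partner was strongly activated. The forecaster judged the propargylic amine a weakly withdrawing neighbour and the azide electron-rich and aliphatic. It reasoned that the cost of bending the azide and the alkyne should dominate the barrier, with modest orbital help. The forecaster expected repulsion between the cyclohexyl ring and the aminomethyl arm to raise the barrier somewhat above that of the other regioisomer. It thought that weak contacts between the partners would be partly lost at the top of the climb, adding a little more. The forecaster inferred one figure for the barrier from these points. The forecaster pictured both forming bonds as long at the saddle point. The forecaster reasoned that the groups on C5 and N1 should keep C5-N1 the longer of the two; it reasoned that the unhindered terminal pair C2-N7 should run ahead. The forecaster concluded with a length for each bond.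

A neural network potential named OrbMol v2 produced structures and energies. The potential imitates ωB97M-V/def2-TZVPD. A small network trained on related steps at the potential's target DFT level corrected geometries and energies alike. Barriers are counted from the complex of both partners, in gas-phase electronic energy. The calculation arrives at an activation barrier of 23.4 kcal/mol. The blind forecast of 23.0 kcal/mol for the barrier ended up 0.4 kcal/mol too low. The overall balance of the step is an energy change of -73.9 kcal/mol between the two end minima. A single conformer and arrangement of the partners was followed, and a lower one is not ruled out.

Now the geometry. Wiberg bond orders and charges were taken from GFN2-xTB. The alkyne and azide bonds come next: the saddle point shows a bond order of 2.58 for C2-C5 in the transition state, a bond order of 1.48 for N1-N4 and a bond order of 2.05 for N4-N7. The bond to the terminal carbon appears with C2-N7 of length 2.13 Å in the transition structure. The forecast of 2.08 Å for C2-N7 turned out 0.05 Å too short. The same bond carries a bond order of 0.29 for C2-N7. Next comes C2-N7 at 1.35 Å at the product end of the path. The partner bond shows a bond order of 0.24 for C5-N1 in the transition state. Next comes C5-N1 at 1.35 Å at the product end of the path. The computed saddle point shows C5-N1 measuring 2.14 Å. The guess of 2.24 Å for C5-N1 was 0.10 Å too long.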